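How high does the saddle point stand between the two sides of the step below? The step is drawn as `Fc1cc[nH:7][c:2](=[O:6])n1.[OH2:5]>>Fc1cc[n:7][c:2]([OH:6])n1.[OH2:5]`. The step drawn here, read from left to right, is a tautomerisation by a 1,3-proton shift over one relay molecule. Partner A is `[O:6]=[c:2]1nc(F)cc[nH:7]1`, which bears C2, O6, N7 and H7, and partner B is `[OH2:5]`, which bears O5 and H5.

The ring of partner A has six atoms: C2, N7, a second nitrogen and three further carbons, one of which bears the fluorine. That fluorine-bearing carbon is bonded to the second nitrogen, which is bonded to C2. On the left, H7 is bonded to N7 and H5 to O5; on the right, the former H7 is bonded to O5 and the former H5 to O6. Two bonds form, H7-O5 and O6-H5, and two break, H7-N7 and O5-H5, while C2-O6 drops to a single bond. So O5 must take one hydrogen and give up the other. Does O5 take H7 while still holding H5, how long are the four bonds at the saddle point, and which partner gives up electrons on the way?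

The optimised saddle point, with a single imaginary frequency of 993i cm-1, has lengths of 1.12 Å for H7-O5 and 1.36 Å for O6-H5 and 1.43 Å for H7-N7 and 1.12 Å for O5-H5 at the transition state. The charges are IAO charges and the bond orders are of Wiberg's kind, in the IAO basis, at B3LYP-D3(BJ)/ma-def2-SVP (with p functions on hydrogen). How far has each bond come? For the hydrogen H7, H7-O5 has made 64% of its change in bond order at the transition state, and H7-N7 has made 63% of its change in bond order. For the hydrogen H5, O6-H5 has made 38% of its change in bond order, and O5-H5 has made 38% of its change in bond order. Along the path itself, along the path H7-O5 and H7-N7 change together, and along the path O6-H5 and O5-H5 change together. Where does that place the saddle point between the two ends? On average the four forming and breaking bonds stand at 51% of their change in bond order at the transition state, and this is a central transition state.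

Which partner gives up electrons? Partner B has given up 0.14 e of charge at the transition state, and partner A has taken up 0.14 e of charge at the transition state. The oxygen that trades H5 for H7 appears as O5 with a charge of -0.75 e at the reactant end of the path and as O5 with a charge of -0.61 e at the transition state. Among the frontier orbitals, the gap from the HOMO of partner A to the LUMO of partner B at B3LYP-D3(BJ)/ma-def2-SVP (with p functions on hydrogen), 8.5 eV, is larger than the gap from the HOMO of partner B to the LUMO of partner A at B3LYP-D3(BJ)/ma-def2-SVP (with p functions on hydrogen), 6.8 eV.

How high is the pass? Here the level is ωB97M-V/def2-TZVP//B3LYP-D3(BJ)/ma-def2-SVP (with p functions on hydrogen) in a conductor-like polarizable continuum model of water, energies are told in electronic energy with zero-point energy and a barrier is measured from the separated molecules, save where something else is named; the geometries were optimised in that medium too. The calculation gives a 10.3 kcal/mol barrier above the separated molecules, in electronic energy with zero-point energy at ωB97M-V/def2-TZVP//B3LYP-D3(BJ)/ma-def2-SVP (with p functions on hydrogen) in a conductor-like polarizable continuum model of water. What does it cost, in electronic energy, to bend each partner into shape? The 45.4 kcal/mol of electronic energy to distort partner A, the 10.1 kcal/mol of electronic energy to distort partner B and the electronic interaction energy of -45.2 kcal/mol between them add up to the barrier of 10.3 kcal/mol in electronic energy above the separated molecules at B3LYP-D3(BJ)/ma-def2-SVP (with p functions on hydrogen) in a conductor-like polarizable continuum model of water. Where does the step end? It closes with a 5.7 kcal/mol reaction energy between the separate, relaxed molecules of the two sides, in electronic energy with zero-point energy at ωB97M-V/def2-TZVP//B3LYP-D3(BJ)/ma-def2-SVP (with p functions on hydrogen) in a conductor-like polarizable continuum model of water.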